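`[CH2:5]=[N+:2]=[N-:6].CO/[CH:7]=[CH:3]/[N+](=O)[O-]>>CO[C@@H:7]1[N:6]=[N:2][CH2:5][C@H:3]1[N+](=O)[O-]`

`[CH2:5]=[N+:2]=[N-:6].CC(C)(C)/[CH:7]=[CH:3]/[N+](=O)[O-]>>CC(C)(C)[C@@H:7]1[N:6]=[N:2][CH2:5][C@H:3]1[N+](=O)[O-]`

Read from left to right, both reactions drawn here are of one class: each is a 1,3-dipolar cycloaddition of a diazo compound to an alkene.

The single change between the two structures lies on C7: the methoxy member has a methoxy group on that carbon, bonded through oxygen, and the tert-butyl member has a tert-butyl group, bonded through its central carbon. Everything else in the drawings is common to the two. One molecule in each reaction is diazomethane, with the chain C5, N2, N6: C5 is a methylene carbon, N2 bears the formal positive charge and N6 the formal negative charge. The other molecule is a nitroalkene with a double bond C3-C7; C3 bears a hydrogen and the nitro group, and C7 bears a hydrogen and the varied group. In both members two bonds form: C5-C3 and N6-C7. No bond is drawn as breaking outright. C5-N2 drops to a single bond, and C3-C7 drops to a single bond. C7 gains a bond, so the varied group stands directly on a reacting atom; the nitro group stands on C3, which gains one as well. Each product is a five-membered ring of C7, N6, N2, C5 and C3, with a double bond between N2 and N6; the methoxy member's ring retains its methoxy group on C7, and the tert-butyl member's ring its tert-butyl group.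

Every barrier below is an electronic energy in the gas phase; no lower barrier is named where the two lie within 1.0 kcal/mol; the two barriers have one kind of zero: the separated molecules; no structure is optimised anew for either level: the geometries are those of B3LYP-D3(BJ)/def2-SVP.

At M06-2X/def2-TZVP the barrier is 18.0 kcal/mol for the methoxy member and 14.2 kcal/mol for the tert-butyl member; the gap is 3.8 kcal/mol, and the lower barrier is the tert-butyl member's.

For the methoxy member the barrier at ωB97M-V/def2-TZVP is 16.8 kcal/mol, for the tert-butyl member it is 13.1 kcal/mol; the gap is 3.7 kcal/mol, and the lower barrier is the tert-butyl member's.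

The change from M06-2X/def2-TZVP to ωB97M-V/def2-TZVP moves the methoxy member's barrier by -1.2 kcal/mol and the tert-butyl member's by -1.1 kcal/mol: the gap (the tert-butyl member's barrier less the methoxy member's) goes from -3.8 kcal/mol to -3.7 kcal/mol and so moves by 0.1 kcal/mol.

Taking the counted pairs of the class together, 131 pairs of 148 reactions, by size, the median move is 1.2 kcal/mol for a barrier and 0.3 kcal/mol for a gap, and eight gaps of ten move by 0.6 kcal/mol or less; counted over the 109 pairs whose gap is called at M06-2X/def2-TZVP: the same order at ωB97M-V/def2-TZVP in 108, the other order in none, too close to call in 1; the count holds this pair too.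

Turning to a further pair of the class, carry the gap over from M06-2X/def2-TZVP to ωB97M-V/def2-TZVP unchanged and allow 0.6 kcal/mol, which covers eight cases of ten; against a gap's 0.3 kcal/mol, a barrier's own median move is 1.2 kcal/mol: twice as much or more; these numbers are on the change of level alone, not on how true either level is.

With 0.1 kcal/mol, the move of this pair's gap lies within the 0.6 kcal/mol that eight of ten keep; the order of the two holds, with the tert-butyl member the lower at M06-2X/def2-TZVP as at ωB97M-V/def2-TZVP.

How often such an estimate holds was counted on some computed cases of the class; for further cases it may hold less often.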